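Let's start with what the forecaster had in front of it: the structures, the bonds that change, the level, the medium and the question asked. What it lacked was any number from the calculation. We put the step on the board: `CS(=O)(=O)[N:2]=[N+:9]=[N-:8].C[C:6](CO)=[CH2:4]>>CS(=O)(=O)[N:2]1[N:9]=[N:8][C@@:6](C)(CO)[CH2:4]1`. The step drawn here, read from left to right, is a 1,3-dipolar cycloaddition of an azide to an alkene. Partner A is `CS(=O)(=O)[N:2]=[N+:9]=[N-:8]`, which bears N2, N8 and N9, and partner B is `[CH2:4]=[C:6](C)CO`, which bears C4 and C6.

Let's read the drawing slowly. N2 carries the sulfonyl group, N9 is the middle nitrogen of the chain, and N8 is its terminal nitrogen. On the other side, C4 is the methylene end of the double bond, and C6 carries a methyl group and a hydroxymethyl group. Two bonds form in the same step: N2-C4 forms and N8-C6 forms. N2-N9 drops to a single bond, and C4-C6 drops to a single bond. The product ring has five atoms: N2, N9, N8, C6 and C4.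

Now we stand where the forecaster stood. The forecaster reasoned that the sulfonyl group would lower the accepting orbital of partner A and that partner B would be a decent donor. It reasoned that partner B carries no strong donor, so some barrier should remain above the complex of the two partners. The forecaster thought that the sulfonyl group would make N2 electrophilic (a mistake, since the electrophilic end of an azide is the terminal nitrogen, here N8) and that C4 would be the nucleophilic end of partner B. It expected the methyl and hydroxymethyl groups on C6 to support partial positive character at that carbon. The forecaster concluded that N2-C4 should be the shorter forming bond at the transition state and that N8-C6 should be the longer one. It reasoned that N8-C6 should stay long since it forms at the carbon bearing both substituents. The forecaster judged that the transition state should be central, since the shorter bond should already be substantially developed.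

Now we turn to the calculation, and we take the geometry before any energy. The path has a single stage. How far apart are the forming atoms at the saddle point? The optimised structure has N2-C4 measuring 2.14 Å at the transition state. The forecast of 2.10 Å for N2-C4 turned out 0.04 Å too short, which counts as a hit. At the other terminus of the azide chain, the calculation has N8-C6 measuring 2.18 Å. The forecast of 2.40 Å for N8-C6 turned out 0.22 Å too long. As a yardstick we write beside them N2-C4 measuring 1.47 Å at the product end of the path, with N8-C6 measuring 1.49 Å.

A word on our terms: bond orders are Wiberg bond orders in the IAO basis and charges are IAO charges, at B3LYP-D3(BJ)/def2-SVP. With that on the board, we look at the new contacts. The bond order of N2-C4 at the transition state, 0.33, and that of N8-C6, 0.33, are about the same. In the azide chain and the alkene we read a bond order of 1.37 for N2-N9 at the transition state, a bond order of 2.13 for N9-N8 and a bond order of 1.52 for C4-C6. How far have the forming bonds come? Against the two ends of the path, N2-C4 has made 34% of its change in bond order, and N8-C6 has made 35% of its change in bond order. On average the two forming bonds stand at 34% of their change in bond order. The blind forecast that the transition state would be central does not hold: this is an early transition state. Turning to charge, partner A has taken up 0.12 e of charge at the transition state, and partner B has given up 0.12 e of charge at the transition state.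

We come to the energies, and we fix the convention on the board. Unless the sentence names something else, read every energy as electronic energy at ωB97M-V/def2-TZVP on geometries from B3LYP-D3(BJ)/def2-SVP in the gas phase and every barrier as measured from the complex of the two partners. What does it cost to bend each partner into this shape? The electronic distortion energy of partner A at B3LYP-D3(BJ)/def2-SVP in the gas phase, 28.5 kcal/mol, is larger than that of partner B, 8.4 kcal/mol. Against that bill we set an electronic interaction energy of -24.8 kcal/mol between the two distorted partners at the transition state at B3LYP-D3(BJ)/def2-SVP in the gas phase. The 28.5 kcal/mol of electronic energy to distort partner A, the 8.4 kcal/mol of electronic energy to distort partner B and the electronic interaction energy of -24.8 kcal/mol between them add up to the barrier of 12.1 kcal/mol in electronic energy above the separated molecules at B3LYP-D3(BJ)/def2-SVP in the gas phase. Between the two ends of the path the calculation has a reaction energy of -22.0 kcal/mol between the minima at the two ends of the path, in electronic energy at ωB97M-V/def2-TZVP//B3LYP-D3(BJ)/def2-SVP in the gas phase. That leaves the height itself, and here the calculation arrives at a barrier of 28.5 kcal/mol above the complex of the two partners, in electronic energy at ωB97M-V/def2-TZVP//B3LYP-D3(BJ)/def2-SVP in the gas phase. The blind forecast of 20.0 kcal/mol for the barrier in electronic energy above the complex of the two partners at ωB97M-V/def2-TZVP//B3LYP-D3(BJ)/def2-SVP in the gas phase turned out 8.5 kcal/mol too low.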